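I keep seeing several numbers quoted for one saddle point, so which of them is the barrier of this step?

Let us begin with the structures as drawn: `[N-:6]=[N+:2]=[N-:1].C#C[CH2:7][N+:9](C)(C)C>>C#C[CH2:7][N:6]=[N+:2]=[N-:1].C[N:9](C)C`. The carbon C7 is a methylene group with two neighbours that matter: on one side the carbon chain that ends in the triple bond, on the other the nitrogen N9. That nitrogen bears three methyl groups and a positive formal charge. The other partner is the azide anion, a chain of three nitrogens with N2 in the middle, N6 at one end and N1 at the other. Comparing the two sides of the arrow, N6-C7 forms and C7-N9 breaks. As drawn, from left to right, this step is a bimolecular nucleophilic substitution at an onium salt by an anion. A cation and an anion stand on the left, and two neutral molecules stand on the right.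

All of this can be read off without any energy. What stays open is this. How high does the saddle point between the two sides stand? Does that height keep its value when the kind of energy changes? Does it keep its value when the level of theory changes while the geometries stay fixed?

We need a frame of reference before quoting anything. Unless something else is named, an energy here is an electronic energy at ωB97M-V/def2-TZVP on geometries from B3LYP-D3(BJ)/ma-def2-SVP (with p functions on hydrogen) in a conductor-like polarizable continuum model of acetonitrile, and a barrier is counted from the separated molecules; the geometries were optimised in that medium too. On that footing, the calculation gives a 27.3 kcal/mol barrier above the separated molecules, in electronic energy at ωB97M-V/def2-TZVP//B3LYP-D3(BJ)/ma-def2-SVP (with p functions on hydrogen) in a conductor-like polarizable continuum model of acetonitrile.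

Take that as the starting number, and walk through the other kinds of energy one at a time, keeping the same structures throughout. The next rung holds a 24.9 kcal/mol barrier above the separated molecules, in electronic energy with zero-point energy at ωB97M-V/def2-TZVP//B3LYP-D3(BJ)/ma-def2-SVP (with p functions on hydrogen) in a conductor-like polarizable continuum model of acetonitrile. Enthalpy brings a 25.3 kcal/mol barrier above the separated molecules, in enthalpy at ωB97M-V/def2-TZVP//B3LYP-D3(BJ)/ma-def2-SVP (with p functions on hydrogen) in a conductor-like polarizable continuum model of acetonitrile. For the free energy we find a 33.1 kcal/mol barrier above the separated molecules, in free energy (harmonic, 1 atm) at ωB97M-V/def2-TZVP//B3LYP-D3(BJ)/ma-def2-SVP (with p functions on hydrogen) in a conductor-like polarizable continuum model of acetonitrile. Changing how the low modes enter leads to a 34.0 kcal/mol barrier above the separated molecules, in free energy (low modes after Grimme, 1 atm) at ωB97M-V/def2-TZVP//B3LYP-D3(BJ)/ma-def2-SVP (with p functions on hydrogen) in a conductor-like polarizable continuum model of acetonitrile.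

The standard state of a dissolved species is the reference concentration or pressure to which its free energy is referred. Those two free energies refer to a pressure, and the other standard state refers to a concentration. With that reference, the harmonic treatment yields a 31.2 kcal/mol barrier above the separated molecules, in free energy (harmonic, 1 M) at ωB97M-V/def2-TZVP//B3LYP-D3(BJ)/ma-def2-SVP (with p functions on hydrogen) in a conductor-like polarizable continuum model of acetonitrile. The low-mode treatment yields a 32.1 kcal/mol barrier above the separated molecules, in free energy (low modes after Grimme, 1 M) at ωB97M-V/def2-TZVP//B3LYP-D3(BJ)/ma-def2-SVP (with p functions on hydrogen) in a conductor-like polarizable continuum model of acetonitrile.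

The same walk can also be told as shifts. The barrier, counted from the separated molecules, falls by 2.4 kcal/mol when electronic energy with zero-point energy takes the place of electronic energy at B3LYP-D3(BJ)/ma-def2-SVP (with p functions on hydrogen) in a conductor-like polarizable continuum model of acetonitrile. The barrier, counted from the separated molecules, falls by 2.0 kcal/mol when enthalpy takes the place of electronic energy at B3LYP-D3(BJ)/ma-def2-SVP (with p functions on hydrogen) in a conductor-like polarizable continuum model of acetonitrile. The barrier, counted from the separated molecules, rises by 3.9 kcal/mol when free energy (harmonic, 1 M) takes the place of electronic energy at B3LYP-D3(BJ)/ma-def2-SVP (with p functions on hydrogen) in a conductor-like polarizable continuum model of acetonitrile.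

Now leave the geometries alone. What does the level of theory do to the number for this one saddle point? The barrier in electronic energy above the separated molecules in a conductor-like polarizable continuum model of acetonitrile, always with the saddle point and the minima on both sides as optimised at B3LYP-D3(BJ)/ma-def2-SVP (with p functions on hydrogen), comes to 22.8 kcal/mol at B3LYP-D3(BJ)/ma-def2-SVP (with p functions on hydrogen), 20.5 kcal/mol at B3LYP-D3(BJ)/def2-TZVP, 23.5 kcal/mol at PBE0-D3(BJ)/def2-TZVP and 27.3 kcal/mol at ωB97M-V/def2-TZVP.

Finally, where does the step lead? It leads to the right-hand side, `C#C[CH2:7][N:6]=[N+:2]=[N-:1]` and `C[N:9](C)C`, with N6 bonded to C7 and N9 carrying its three methyl groups and no formal charge. The path has a reaction energy between the minima at the two ends of the path, in electronic energy at B3LYP-D3(BJ)/ma-def2-SVP (with p functions on hydrogen) in a conductor-like polarizable continuum model of acetonitrile that comes to 5.4 kcal/mol. The step has a reaction energy between the minima at the two ends of the path, in electronic energy at ωB97M-V/def2-TZVP//B3LYP-D3(BJ)/ma-def2-SVP (with p functions on hydrogen) in a conductor-like polarizable continuum model of acetonitrile that comes to 3.9 kcal/mol.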